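`Clc1cc(Cl)c[n:2]c1.C[C:5](=[O:1])[O:6][OH:3]`

N2 is the nitrogen of a six-membered ring; the two ring carbons next to it carry hydrogen, and the next carbon on each side carries a chlorine. In the second molecule, O3 carries H3 and is joined to O6, which is joined to C5; C5 also carries the doubly bonded O1 and a methyl group. The reaction as drawn is `Clc1cc(Cl)c[n:2]c1.C[C:5](=[O:1])[O:6][OH:3]>>Clc1cc(Cl)c[n+:2]([O-:3])c1.C[C:5]([OH:1])=[O:6]`. As drawn, from left to right, this step is an oxidation of a pyridine at nitrogen to its N-oxide by a peracid. Two bonds form, N2-O3 and H3-O1, and two break, O3-H3 and O3-O6.

From these structures one would expect a single event. The forecaster pictured the attack of N2 on O3, the breaking of O3-O6 and the shift of H3 to O1 as one motion through a single transition state. The forecaster reasoned that the two chlorine atoms would make the lone pair of N2 less available and so raise the barrier. The forecaster reasoned that O1 would become basic only with the stretching of O3-O6, and that H3 should therefore move once N2-O3 was well formed. Within the proton shift, it expected O3-H3 to change before H3-O1. The forecaster judged the peroxide bond weak and the N-oxide bond strong, and it concluded that the transition state should be central.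

From here on, energies are given in electronic energy at B3LYP-D3(BJ)/def2-SVP in the gas phase and a barrier is counted from the complex of the two partners, unless something else is named. Bond orders are Wiberg bond orders in the IAO basis. The atoms to watch are O3 and H3: 2% of the way along the stretch of the path in which the bonds change, the electronic energy at B3LYP-D3(BJ)/def2-SVP in the gas phase lies 16.5 kcal/mol above the complex of the two partners; N2-O3 measures 2.16 Å (bond order 0.10), H3-O1 measures 1.73 Å (0.10), O3-H3 measures 0.99 Å (0.74), O3-O6 measures 1.50 Å (0.87).

Where does the transition state lie? 50% of the stretch of the path in which the bonds change lies before the transition state. The blind forecast that the transition state would be central does not hold: early or late is judged here by the bond orders: on average the four forming and breaking bonds have come 33% of their way at the transition state (early under 40%, late over 60%), which makes it early; the place on the way, in per cent of the stretch, is a second measure. At the transition state, N2-O3 is less advanced than O3-O6, and at the transition state, O3-H3 is less advanced than H3-O1.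

The bonds to read now are O3-O6 and N2-O3: 50% of the way along the stretch of the path in which the bonds change, the electronic energy at B3LYP-D3(BJ)/def2-SVP in the gas phase lies 28.1 kcal/mol above the complex of the two partners; N2-O3 measures 1.78 Å (bond order 0.52), H3-O1 measures 1.54 Å (0.20), O3-H3 measures 1.03 Å (0.66), O3-O6 measures 1.92 Å (0.43). The point at 50% of that stretch is not the path's end: its energy stands 55.1 kcal/mol above the minimum at the product end of the path. The calculation gives a reaction energy that comes to -27.0 kcal/mol in electronic energy between the minima at the two ends of the path at B3LYP-D3(BJ)/def2-SVP in the gas phase.

How high is the climb? The step carries a barrier that comes to 33.7 kcal/mol in electronic energy above the complex of the two partners at ωB97M-V/def2-TZVP//B3LYP-D3(BJ)/def2-SVP in the gas phase. On the path's own energies, the step has a barrier that comes to 28.1 kcal/mol in electronic energy above the complex of the two partners at B3LYP-D3(BJ)/def2-SVP in the gas phase. The blind forecast of 18.0 kcal/mol for the barrier in electronic energy above the complex of the two partners at B3LYP-D3(BJ)/def2-SVP in the gas phase was 10.1 kcal/mol too low.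

Do the bonds change together or one after the other? Along the path O3-O6 changes before O3-H3, and along the path O3-H3 lags behind N2-O3. As to the two bonds at H3, the blind forecast that O3-H3 would change before H3-O1 along the path has the numbers leaning against it: they put H3-O1 ahead at the transition state, though not by enough on every measure for a firm call.

On the number of stages, the forecast that the path would run in one stage holds: the path has a single stage.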